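`Cc1cc(-c2ccc3n[c:7]([NH:4][C:5]([CH2:3][O:8]C)=[O:6])[cH:2]n3n2)cc2c1C(=O)N([C@@H](C)C1CC1)C2`

The carbon-nitrogen link C5-N4, which joins a carbonyl carbon to an amide nitrogen, is the part that turns in this molecule: `Cc1cc(-c2ccc3n[c:7]([NH:4][C:5]([CH2:3][O:8]C)=[O:6])[cH:2]n3n2)cc2c1C(=O)N([C@@H](C)C1CC1)C2`. The step is a turn around the carbon-nitrogen bond of an N-aryl amide. C5 carries the carbonyl oxygen O6 and a methylene carbon C3, and C3 holds the methoxy oxygen O8. N4 carries H4 and C7, a carbon of an aromatic five-membered ring fused to an aromatic six-membered ring, with three ring nitrogens between them. At its far end this fused system bears a methylated benzene ring, itself fused to a five-membered lactam whose nitrogen holds a cyclopropylethyl group. OrbMol v2 (a neural network potential) supplied the energies and coordinates. The drawing leaves several matters open. Which nitrogen substituent faces O6 at each end of the turn? How far does C5-N4 stretch on the way? Does N4 keep its three bonds in one plane, or does it fold? Does H4 stay beside O8, within reach of the methoxy arm? Do the neighbouring bonds C3-C5 and N4-C7 stay still during the turn? What does the passage cost in energy?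

The two ends of the path come first. In the first minimum C7 stands on the side of O6, and in the second minimum H4 does. Two torsions follow the turn from end to end. The torsion angle O6-C5-N4-C7 is about 0° in the first minimum, -57° at the saddle point and about -175° in the second minimum. At the saddle point the dihedral angle O6-C5-N4-H4 comes to 70°; it is about 180° in the first minimum and about -5° in the second minimum. At the transition state C7 and H4 straddle the carbonyl plane and lean toward O6. The bond lengths come next. C5-N4 moves from 1.35 Å in the first minimum to 1.44 Å at the saddle and to 1.37 Å in the second minimum. C5-C3 is 1.52 Å in the first minimum, 1.51 Å at the saddle and 1.52 Å in the second minimum. The shape at the nitrogen and the contact with the methoxy arm complete the picture of the axis. In the first minimum the sum of the three bond angles at N4 is 360°, at the saddle point about 340°, in the second minimum 359°. H4···O8 passes from 2.1 Å in the first minimum to 3.7 Å at the saddle and to 4.0 Å in the second minimum. The neighbouring bonds take part as well. A turn about C3-C5 comes with the motion: the torsion O8-C3-C5-O6 reads 124° at the saddle point, against about 175° in the first minimum and about -110° in the second minimum. N4-C7 turns as well on the way: at the saddle point the twist about N4-C7 (zero when flat) comes to about 45°; it is about 0° in the first minimum and about 30° in the second minimum. OrbMol v2 stands in for ωB97M-V with def2-TZVPD. The three points can now be placed on one energy scale. Barriers count from the starting minimum, in gas-phase electronic energy. The passage over the saddle costs a 23.4 kcal/mol barrier. The path started from a single initial conformer. Counted from the start, the final form is 8.1 kcal/mol higher, leaving a return barrier of 15.3 kcal/mol. Just one of the two ways over the top was followed.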